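`Cl/[CH:6]=[CH:7]\[CH:3]=[CH2:5].N#C[C:8]#[CH:2]>>N#C[C:8]1=[CH:2][C@@H:6](Cl)[CH:7]=[CH:3][CH2:5]1`

`CO/[CH:6]=[CH:7]\[CH:3]=[CH2:5].N#C[C:8]#[CH:2]>>CO[C@@H:6]1[CH:7]=[CH:3][CH2:5][C:8](C#N)=[CH:2]1`

Each of the two reactions drawn here, read from left to right, is a Diels-Alder reaction with an alkyne as the dienophile.

What stays the same in both reactions is the alkyne, the four-carbon chain of the diene and the way the two join. The alkyne `[CH:2]#[C:8]C#N` has its triple bond between C8 and C2, with a cyano group on C8 and a hydrogen on C2. The diene chain runs C5, C3, C7, C6: C5 is a bare methylene end, double-bonded to C3, and C7 is double-bonded to C6. Two bonds form, C5-C8 and C6-C2, and a ring closes. C5-C3 drops to a single bond, as does C7-C6. C3-C7 rises to a double bond, and the triple bond C8-C2 ends as a double bond. Nothing leaves either molecule.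

The one group that changes sits on C6: a chlorine atom in the chloro member, a methoxy group joined through its oxygen in the methoxy member. C6 is itself a reacting atom, the one that gains the bond to C2. Each product is a six-membered carbon ring with double bonds at C8-C2 and C3-C7. The cyano group stays on C8, C5 is a ring methylene, and C6 is now a stereocentre carrying the changed group.

At 1.0 kcal/mol or less a gap counts as too close to call; either member's barrier starts from the separated molecules; no structure is optimised anew for either level: the geometries are those of B3LYP-D3(BJ)/def2-SVP; every barrier below is an electronic energy in the gas phase.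

For the chloro member the barrier at B3LYP-D3(BJ)/def2-SVP is 19.9 kcal/mol, for the methoxy member it is 16.2 kcal/mol, a gap of 3.7 kcal/mol with the methoxy member as the lower.

The chloro member comes to a barrier of 26.3 kcal/mol at ωB97M-V/def2-TZVP, the methoxy member to one of 22.1 kcal/mol; between the two lies a gap of 4.2 kcal/mol, the methoxy member being the lower.

Between B3LYP-D3(BJ)/def2-SVP and ωB97M-V/def2-TZVP the two barriers move by +6.4 kcal/mol (the chloro member) and +5.9 kcal/mol (the methoxy member): the gap (the methoxy member's barrier less the chloro member's) goes from -3.7 kcal/mol to -4.2 kcal/mol and so moves by 0.5 kcal/mol.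

For the 67 pairs counted in this class, which 89 reactions make up, the median size of a barrier's move is 5.5 kcal/mol, that of a gap's move 0.5 kcal/mol; 0.9 kcal/mol or less is the move of eight gaps in ten; where the gap is called at B3LYP-D3(BJ)/def2-SVP, in 44 pairs, the order holds at ωB97M-V/def2-TZVP in 39, turns in 1 and is too close to call in 4; this pair is among those counted.

With a further pair of the class in view, take the gap at B3LYP-D3(BJ)/def2-SVP as the estimate of the gap at ωB97M-V/def2-TZVP, usually to within 0.9 kcal/mol; against a gap's 0.5 kcal/mol, a barrier's own median move is 5.5 kcal/mol: twice as much or more; what is counted is what the change of level does to a pair's gap, not the error of either level.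

For this pair the gap's move is 0.5 kcal/mol: within the 0.9 kcal/mol that covers eight cases of ten; the pair's order holds: the methoxy member has the lower barrier at B3LYP-D3(BJ)/def2-SVP and at ωB97M-V/def2-TZVP.

How often such an estimate holds was counted on some computed cases of the class; for further cases it may hold less often.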